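`n1(COC)c2c(cccc2[c:4](c1)[C:1](O)C(F)(F)F)OCc1ccccc1.O(C([CH:8]=[CH2:7])=O)C`

A: To the forecaster, the radical at C1 should be strongly stabilised by delocalisation into the indole ring through C4. The step as drawn is `n1(COC)c2c(cccc2[c:4](c1)[C:1](O)C(F)(F)F)OCc1ccccc1.O(C([CH:8]=[CH2:7])=O)C>>O(Cn1c2c(cccc2[c:4](c1)[C@@:1]([CH2:7][CH:8]C(=O)OC)(O)C(F)(F)F)OCc1ccccc1)C`.

B: As drawn, the step is an addition of a carbon radical to an alkene that carries an acceptor group.

A: In the reactants C1 bears a hydroxyl group, the trifluoromethyl group and the ring carbon C4. C7 is the terminal methylene of the methyl acrylate, and C8 bears the ester group. In the product C1-C7 is a new bond, C7-C8 drops to a single bond and the radical sits on C8.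

B: What did the forecaster make of the energy of that change?

A: The forecaster reasoned that addition would sacrifice the delocalisation for the stabilisation of a radical next to the ester group. It concluded that the gain from the new bond would be largely offset.

B: Was any help to be had from the partners?

A: The forecaster expected some polar assistance, since the acrylate should be a good acceptor and the radical should be able to donate charge to it. It thought the trifluoromethyl group would temper that effect.

B: And the contacts between the two molecules?

A: The forecaster reasoned that these contacts would be partly lost at the saddle point, and that this should raise the barrier somewhat.

B: What about the forming bond?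

A: The forecaster expected a transition state somewhat later than usual for a stabilised radical with a limited driving force. It judged that the limited driving force would slightly shorten C1-C7 from the distance typical of additions to activated alkenes.

B: What stands behind the computed values?

A: For the calculation, the scale is gas-phase electronic energy, from the two partners' complex. The origin of both energies and geometries is a neural network potential, OrbMol v2.

B: How high is the step?

A: The addition faces an 8.2 kcal/mol barrier. The blind guess of 13.0 kcal/mol for the barrier ended up 4.8 kcal/mol too high. The barrier counts from one arrangement and conformer of the partners, and a lower one is not ruled out.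

B: And the overall energy change?

A: This addition has a reaction energy that comes to -11.0 kcal/mol from the first minimum to the last.

B: Now the geometry. What happens to the two bonds next to the new one?

A: The computation yields a C7-C8 separation of 1.33 Å at the path's reactant end and C4-C1 at 1.41 Å at the reactant end of the path. On the other side stand C7-C8 at 1.48 Å at the product end, C4-C1 at 1.50 Å at the end of the path and C1-C7 at 1.56 Å at the product end.

B: And at the saddle point itself?

A: The optimised structure has a C7-C8 distance of 1.37 Å at the transition state, C4-C1 at 1.44 Å in the transition structure and C1-C7 at 2.16 Å in the transition structure. The guess of 2.25 Å for C1-C7 lay 0.09 Å too long. The potential approximates ωB97M-V with def2-TZVPD. The drawing leaves out a hydrogen bond from a hydroxyl hydrogen of the substrate to a carbonyl oxygen of the methyl acrylate, present at all three points.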